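Exam question: for the step `C[C@@H](C1CCC1)[CH:4]=[O+:3][BH-:1](C)C>>C[C@@H](C1CCC1)[CH2:4][O:3][B:1](C)C`, locate the transition state on the path and state the height of the barrier. Read the left-hand side atom by atom. C4 carries one hydrogen and is doubly bonded to O3, which bears a formal positive charge. O3 is joined to B1, which bears a formal negative charge. B1 carries two methyl groups and H1. The other neighbour of C4 is a stereocentre. That stereocentre holds a hydrogen, a methyl group and a four-membered ring.

On the right-hand side C4 bears two hydrogens, the former H1 among them, and a single bond to O3. B1 there holds two methyl groups and O3, and neither B1 nor O3 bears a formal charge. So H1-C4 forms, B1-H1 breaks, and C4-O3 drops to a single bond. As drawn, the stereocentre, its methyl group and the ring stay as they are. As drawn, from left to right, this step is a hydride shift from boron to carbon in the Lewis adduct of a borane and a carbonyl compound.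

The drawings leave two things open: where on the path the transition state lies, and how high the barrier is. Unless something else is named, an energy here is an electronic energy at B3LYP-D3(BJ)/def2-SVP in the gas phase, and a barrier is counted from the minimum at the reactant end of the path. The bond orders are of Wiberg's kind, in the IAO basis and the charges are IAO charges.

The atoms to watch on the way are H1, B1 and C4. In the calculation, at 3% of the stretch of the path in which the bonds change the electronic energy at B3LYP-D3(BJ)/def2-SVP in the gas phase is 10.1 kcal/mol above the minimum at the reactant end of the path, with H1-C4 at 2.11 Å (bond order 0.04), B1-H1 at 1.23 Å (0.88). The path runs in two stages through a single transition state, with no minimum between them. Where does the transition state lie? The transition state lies at 19% of the stretch of the path in which the bonds change. Judged by how far the bond changes have come at the transition state, 13% on average (under 40% early, over 60% late), the transition state is early; the per cent of the stretch says where it lies on the way, which is another measure. How high is the barrier? The computed climb comes out as a 10.6 kcal/mol barrier in electronic energy above the minimum at the reactant end of the path at B3LYP-D3(BJ)/def2-SVP in the gas phase. Beside that comes a 10.2 kcal/mol barrier in electronic energy above the minimum at the reactant end of the path at ωB97M-V/def2-TZVP//B3LYP-D3(BJ)/def2-SVP in the gas phase.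

The bonds to read next are H1-C4 and B1-H1. Where do these two stand near the close of the stretch? On the computed path, at 95% of the stretch of the path in which the bonds change the electronic energy at B3LYP-D3(BJ)/def2-SVP in the gas phase is 23.5 kcal/mol below the minimum at the reactant end of the path, with H1-C4 at 1.12 Å (bond order 0.87), B1-H1 at 1.93 Å (0.05). The point at 95% of that stretch is not the path's end: its energy stands 22.2 kcal/mol above the minimum at the product end of the path. The calculation gives a reaction energy of -45.7 kcal/mol in electronic energy between the minima at the two ends of the path at B3LYP-D3(BJ)/def2-SVP in the gas phase.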